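`O=[c:8]1[o:6][n:3][c:1](-[c:7]2ccccn2)[o:5]1>>O=[C:8]=[O:6].c1cc[c:7]([N:3]=[C:1]=[O:5])nc1`

`COc1cc[c:7](-[c:1]2[n:3][o:6][c:8](=O)[o:5]2)cc1>>COc1cc[c:7]([N:3]=[C:1]=[O:5])cc1.O=[C:8]=[O:6]`

One class holds both reactions shown: taken from left to right as drawn, either one is a loss of carbon dioxide from a dioxazolone to an isocyanate (the Lossen type).

Single change between the two structures: the group on C1 is a 2-pyridyl group in the 2-pyridyl member and a 4-methoxyphenyl group in the 4-methoxyphenyl member. Left-hand side of each reaction: one molecule, a five-membered dioxazolone ring carrying that group. The ring atoms in order are C1, N3, O6, C8, O5, and C8 also bears an oxygen outside the ring. Right-hand side: two molecules. One is carbon dioxide, built from C8, O6 and that outer oxygen. The other is the isocyanate, with the chain C7, N3, C1, O5.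

Both reactions share one set of bond changes. C7-N3 forms. C7-C1, N3-O6 and C8-O5 break. C1-O5 rises to a double bond, and O6-C8 rises to a double bond.

Now where the group sits. C7 is its ring atom, so the group stands directly on the atoms whose bonds change: on C1 on the left-hand side, on N3 on the right-hand side. In the 2-pyridyl member the ring nitrogen is next to C7. In the 4-methoxyphenyl member the methoxy group is further off, on the ring carbon opposite C7.

One definition serves both members: right-hand side less left-hand side, taken between the separate, relaxed molecules of the two sides; the level B3LYP-D3(BJ)/def2-SVP and electronic energy are common to the four reaction energies; lower means further towards the negative; at 1.0 kcal/mol or less apart, two reaction energies are too close to call; the structures of reactants and products were optimised once, in the gas phase, and both media use them.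

The reaction energies in the gas phase are -47.1 kcal/mol (the 2-pyridyl member) and -38.9 kcal/mol (the 4-methoxyphenyl member): a difference of 8.2 kcal/mol, and the 2-pyridyl member lies lower.

In a conductor-like polarizable continuum model of toluene the 2-pyridyl member shows a reaction energy of -45.9 kcal/mol, the 4-methoxyphenyl member one of -38.3 kcal/mol; the two differ by 7.6 kcal/mol, with the 2-pyridyl member the lower.

The difference, the 4-methoxyphenyl member's reaction energy less the 2-pyridyl member's, is itself a reaction energy: that of a formal exchange, the 4-methoxyphenyl member's reaction run forwards and the 2-pyridyl member's run backwards.

Between the gas phase and the conductor-like model of toluene the shifts in reaction energy are +1.2 kcal/mol for the 2-pyridyl member, +0.6 kcal/mol for the 4-methoxyphenyl member; with its sign, the difference is +8.2 kcal/mol before and +7.6 kcal/mol after the change, 0.6 kcal/mol apart.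

For this class the count runs over 269 pairs, which draw on 190 reactions: one reaction energy shifts by 0.6 kcal/mol and a pair's difference by 0.1 kcal/mol (median sizes); in eight pairs out of ten the difference changes by 0.3 kcal/mol at most; for the 104 pairs that can be ranked in the gas phase, the ranking in the conductor-like model of toluene is the same in 100, reversed in none and too close to call in 4; this pair is part of that count.

Given a further pair from this class, carry the difference in the gas phase over unchanged; eight times out of ten the difference in the conductor-like model of toluene lies within 0.3 kcal/mol of that; in 100 of the 104 ranked pairs the lower member stays the same; for a single reaction energy the median shift is 0.6 kcal/mol, two times the difference's 0.1 kcal/mol or more; the 0.3 kcal/mol reflects how the differences scatter, not how accurate the continuum model is.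

This pair's own difference changes by 0.6 kcal/mol between the two settings, outside the rule's 0.3 kcal/mol; in the gas phase as in the conductor-like model of toluene, the lower reaction energy belongs to the 2-pyridyl member.

How often such an estimate holds was counted on some computed cases of the class; for further cases it may hold less often.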